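`F[C:4](=[CH2:3])[CH:8]=[O:5].C1C[CH:6]=[CH:9]O1>>F[C:4]1=[CH:8][O:5][C@@H:6]2CCO[C@@H:9]2[CH2:3]1`

`CC[C:4](=[CH2:3])[CH:8]=[O:5].C1C[CH:6]=[CH:9]O1>>CC[C:4]1=[CH:8][O:5][C@@H:6]2CCO[C@@H:9]2[CH2:3]1`

As drawn, from left to right, either reaction is a hetero-Diels-Alder reaction of a heterodiene with an alkene.

Same in the fluoro member and the ethyl member: the alkene partner, a dihydrofuran, which is a five-membered ring with one oxygen and a double bond between C6 and C9, C9 being the ring carbon bonded to that oxygen. Same too: the core of the heterodiene, an unsaturated aldehyde with a terminal methylene carbon C3 double-bonded to C4, and C4 carrying the aldehyde carbon C8, itself double-bonded to O5. Two new single bonds form in both: C3-C9 and O5-C6. Nothing is lost outright as drawn. The rest is a reshuffling of double bonds: C3-C4, C8-O5 and C9-C6 each drop to a single bond, and C4-C8 rises to a double bond. The one change between the two is the group on C4: a fluorine atom in the fluoro member, an ethyl group in the ethyl member. C4 is an inner carbon of the heterodiene and gets no new bond to the partner; it sits right next to C3, one end of the C3-C9 bond. Products: a six-membered ring of C3, C4, C8, O5, C6 and C9, with its double bond between C4 and C8, sharing C6 and C9 with the five-membered ring of the dihydrofuran; the fluorine or the ethyl group stays on C4.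

The level and the medium stay the same throughout: B3LYP-D3(BJ)/def2-SVP, in the gas phase; gaps of 1.0 kcal/mol or less are left uncalled; both members' barriers are counted from the separated molecules; one set of geometries, from B3LYP-D3(BJ)/def2-SVP, serves both kinds of energy, and the harmonic frequencies come from there too; to get the zero-point-corrected energy, the harmonic vibrations' zero-point energy is added to the electronic energy. Each member's transition state is the endo one; the exo paths are not compared here.

In electronic energy one finds a barrier of 19.8 kcal/mol for the fluoro member and of 21.2 kcal/mol for the ethyl member; between the two lies a gap of 1.4 kcal/mol, the fluoro member being the lower.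

In the zero-point-corrected energy the calculation gives 21.3 kcal/mol for the fluoro member and 22.5 kcal/mol for the ethyl member; the gap is 1.2 kcal/mol, and the lower barrier is the fluoro member's.

The barriers move by +1.5 kcal/mol for the fluoro member and by +1.3 kcal/mol for the ethyl member between electronic energy and the zero-point-corrected energy; the ethyl member's barrier less the fluoro member's makes a gap of +1.4 kcal/mol before the change and of +1.2 kcal/mol after, a move of 0.2 kcal/mol.

Across 110 counted pairs of 138 reactions in this class, the median size of a barrier's move is 1.7 kcal/mol, that of a gap's move 0.2 kcal/mol; 0.2 kcal/mol or less holds for eight of ten gaps; 65 of the pairs have a gap that is called in electronic energy: in the zero-point-corrected energy the order is kept in 64 of these, turned round in none and too close to call in 1; this pair is one of those counted.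

For a further pair of this class, carry the gap over from electronic energy to the zero-point-corrected energy unchanged and allow 0.2 kcal/mol, which covers eight cases of ten; against a gap's 0.2 kcal/mol, a barrier's own median move is 1.7 kcal/mol: twice as much or more; what is counted is how the change of the kind of energy carries through a pair, not the error of the harmonic treatment.

Here the gap moves by 0.2 kcal/mol and so lies within the 0.2 kcal/mol that eight of ten keep; the fluoro member has the lower barrier in electronic energy and in the zero-point-corrected energy alike: the order holds.

How often such an estimate holds was counted on some computed cases of the class; for further cases it may hold less often.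

Outside that comparison, on the same geometries, the more reliable ωB97M-V/def2-TZVP gives electronic barriers of 27.9 kcal/mol for the fluoro member and 28.9 kcal/mol for the ethyl member.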